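Of the two ring bonds this step has to make, which one has real substance at the saddle point?

The step as drawn: `O=[C:5]=[C:9](F)F.Fc1cccc(C[C:6]#[CH:3])c1>>O=[C:5]1[C:9](F)(F)[CH:3]=[C:6]1Cc1cccc(F)c1`.

The step drawn here, read from left to right, is a [2+2] cycloaddition of a ketene with an alkyne to a cyclobutenone.

Partner A is `O=[C:5]=[C:9](F)F`, which bears C5 and C9, and partner B is `[CH:3]#[C:6]Cc1cccc(F)c1`, which bears C3 and C6.

Reading the drawing: in partner A, C5 carries the oxygen and is doubly bonded to C9, and C9 carries both fluorines. In partner B, C3 and C6 are the two ends of the triple bond. C3 is the terminal carbon with its hydrogen, and C6 carries the methylene group that leads to the fluorinated benzene ring. Two bonds form: C9-C3 and C5-C6. C9-C5 drops to a single bond, and C6-C3 goes from triple to double as drawn. The product is a four-membered ring that keeps the carbonyl group and has both fluorines on one ring carbon.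

Open questions for later me. Do the two new bonds grow at one pace, or does one run ahead? Where on the path does the saddle point lie? Which partner gives electrons? How high is the climb, and where does the step end?

Start with the geometry. By bond order is meant the Wiberg bond order in the IAO basis, by charge the IAO charge, at B3LYP-D3(BJ)/def2-SVP. The saddle point has lengths of 2.74 Å for C9-C3 and 1.92 Å for C5-C6 at the transition state. For comparison, the ring in the product has a C9-C3 distance of 1.52 Å at the product end of the path and a C5-C6 distance of 1.50 Å.

Now the progress of each bond. C5-C6 has covered 36% of the way to its product bond order at the transition state, and C9-C3 has covered 10% of the way to its product bond order. Along the path C9-C3 lags behind C5-C6. The two drawn multiple bonds stand at a C9-C5 bond order of 1.47 at the transition state and a C6-C3 bond order of 2.44. On average the two forming bonds stand at 23% of their change in bond order, and this is an early transition state. The saddle point carries a synchronicity of 0.43 at the transition state. As for the shape of the route, the path runs in two stages through a single transition state, with no minimum between them.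

Next, the direction of electron flow, starting from the orbitals: the gap from the HOMO of partner A to the LUMO of partner B at B3LYP-D3(BJ)/def2-SVP, 6.0 eV, is larger than the gap from the HOMO of partner B to the LUMO of partner A at B3LYP-D3(BJ)/def2-SVP, 4.1 eV. At the saddle point, partner A has taken up 0.22 e of charge at the transition state. On the atoms, C5 goes from 0.33 e on C5 at the reactant end of the path to 0.26 e on C5 at the transition state. C3 goes from -0.23 e on C3 at the reactant end of the path to -0.14 e on C3 at the transition state.

Now for the height. What follows is electronic energy at ωB97M-V/def2-TZVP on geometries from B3LYP-D3(BJ)/def2-SVP in the gas phase, with each barrier counted from the complex of the two partners, wherever nothing else is named. The calculation gives a barrier of 11.9 kcal/mol at ωB97M-V/def2-TZVP//B3LYP-D3(BJ)/def2-SVP in the gas phase, in electronic energy, above the complex of the two partners.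

What does a continuum medium do to that climb? At B3LYP-D3(BJ)/def2-SVP, in electronic energy, the SMD (solvation model based on density) continuum model of acetonitrile in place of the gas phase lowers the barrier, counted from the complex of the two partners, by 3.0 kcal/mol.

Last question, the end of the step. The ring closes with a reaction energy of -68.3 kcal/mol at ωB97M-V/def2-TZVP//B3LYP-D3(BJ)/def2-SVP in the gas phase, in electronic energy, between the minima at the two ends of the path.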